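At the reactant end of the path, `C[CH:4]=[C:9]=O` and `C1CC([CH:5]=[O:6])C1` are two separate molecules. In `C[CH:4]=[C:9]=O`, C4 carries a methyl group and is double-bonded to C9, which is in turn double-bonded to an oxygen atom. In `[O:6]=[CH:5]C1CCC1`, C5 carries a cyclobutane ring and is double-bonded to O6, in an aldehyde group. The product is `C[C@@H:4]1[C:9](=O)[O:6][C@H:5]1C1CCC1`.

Two new bonds form on the way there, C4-C5 and C9-O6. C4-C9 drops to a single bond, and C5-O6 drops to a single bond. The oxygen atom on C9 stays double-bonded to it, the methyl group stays on C4, and the cyclobutane ring stays on C5. The new ring runs from C4 through C9 and O6 to C5, and it closes at C4-C5. As drawn, the product holds two four-membered rings, one of them carried over from the aldehyde.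

The drawings fix where the reaction starts and ends, and they leave the path between those ends open. The progress of the bonds is described here through lengths and bond orders, and by bond order is meant the Wiberg bond order in the IAO basis. Where on the path does the transition state lie? How high is it? Do the two new bonds change together, or one after the other? And how many stages does the path have?

For the discussion that comes next, energies are given in electronic energy at B3LYP-D3(BJ)/def2-SVP in the gas phase, unless something else is named, and a barrier is counted from the complex of the two partners.

The two contacts to watch along the path are C4-C5 and C9-O6, the pairs of atoms that end up bonded in the new ring. In the calculation, at 26% of the stretch of the path in which the bonds change the electronic energy at B3LYP-D3(BJ)/def2-SVP in the gas phase is 22.4 kcal/mol above the complex of the two partners, with C4-C5 at 2.51 Å (bond order 0.17), C9-O6 at 1.80 Å (0.39).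

The next thing to locate is the crest of the profile. On the computed path, the transition state lies at 33% of the stretch of the path in which the bonds change. As for its character, judged by how far the bond changes have come, the transition state is central.

The height of that crest is the next matter. The step carries a barrier in electronic energy above the complex of the two partners at B3LYP-D3(BJ)/def2-SVP in the gas phase that comes to 23.5 kcal/mol, and beside it stands a barrier in electronic energy above the complex of the two partners at ωB97M-V/def2-TZVP//B3LYP-D3(BJ)/def2-SVP in the gas phase that comes to 26.2 kcal/mol.

Beyond the crest, the same two contacts remain the ones to read, and the four-atom framework of the new ring is the part of the molecule to look at. Here the calculation places the atoms as follows: at 51% of the stretch of the path in which the bonds change the electronic energy at B3LYP-D3(BJ)/def2-SVP in the gas phase is 20.1 kcal/mol above the complex of the two partners, with C4-C5 at 2.24 Å (bond order 0.55), C9-O6 at 1.47 Å (0.80).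

How, then, do the two new bonds compare along the stretch? For the carbon-oxygen contact, C9-O6 is half changed at 33% of the stretch of the path in which the bonds change. For the carbon-carbon contact, C4-C5 is half changed at 46% of that stretch.

The remaining question concerns the profile as a whole, from the reactant end to the product end. In the calculation, the path has a single stage.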